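A: Start with the atoms that react in `FC(F)(F)c1cccc(/[CH:5]=[CH:4]/[CH2:1][Si:9](F)(F)F)c1>>FC(F)(F)c1cccc([C@@H:5]([CH:4]=[CH2:1])[Si:9](F)(F)F)c1`. C1 is a methylene carbon that carries the trifluorosilyl group, whose silicon is Si9. C4 is the alkene carbon bonded to C1. C5, the other alkene carbon, carries a benzene ring with a trifluoromethyl group meta to the point of attachment.

B: And on the right-hand side?

A: C5 now carries silicon, the ring and its hydrogen, while C1 and C4 make up a terminal vinyl group.

B: Which bonds change, then?

A: Si9-C5 forms and Si9-C1 breaks. C1-C4 rises to a double bond, and C4-C5 drops to a single bond.

A: The step drawn here, read from left to right, is a 1,3-silyl shift of an allylsilane.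

B: Two questions stay open. How high is the saddle point between these two structures? And when somebody quotes "the barrier", which number is meant?

A: Take the plainest number and fix the terms: what follows is electronic energy at ωB97M-V/def2-TZVP on geometries from B3LYP-D3(BJ)/def2-SVP in the gas phase wherever nothing else is named, with each barrier counted from the reactant at its lowest located minimum. The step faces a barrier in electronic energy above the reactant at its lowest located minimum at ωB97M-V/def2-TZVP//B3LYP-D3(BJ)/def2-SVP in the gas phase that comes to 47.5 kcal/mol.

B: That is the bare electronic energy. Now add zero-point energy.

A: Then the step faces a barrier in electronic energy with zero-point energy above the reactant at its lowest located minimum at ωB97M-V/def2-TZVP//B3LYP-D3(BJ)/def2-SVP in the gas phase that comes to 46.6 kcal/mol.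

B: What about enthalpy?

A: The calculation arrives at a barrier in enthalpy above the reactant at its lowest located minimum at ωB97M-V/def2-TZVP//B3LYP-D3(BJ)/def2-SVP in the gas phase that comes to 46.0 kcal/mol.

B: And free energy, with every vibration treated as harmonic?

A: Here the step carries a barrier in free energy (harmonic, 1 atm) above the reactant at its lowest located minimum at ωB97M-V/def2-TZVP//B3LYP-D3(BJ)/def2-SVP in the gas phase that comes to 49.1 kcal/mol.

B: What does the treatment of low modes after Grimme do to the vibrations?

A: It gives each vibration an entropy between that of a harmonic oscillator and that of a free rotor, the softer the vibration the closer to the rotor, while zero-point energy and enthalpy stay harmonic. With it, the step carries a barrier in free energy (low modes after Grimme, 1 atm) above the reactant at its lowest located minimum at ωB97M-V/def2-TZVP//B3LYP-D3(BJ)/def2-SVP in the gas phase that comes to 48.0 kcal/mol.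

B: Now the standard state.

A: The harmonic treatment gives a barrier in free energy (harmonic, 1 M) above the reactant at its lowest located minimum at ωB97M-V/def2-TZVP//B3LYP-D3(BJ)/def2-SVP in the gas phase that comes to 49.1 kcal/mol. The treatment after Grimme gives a barrier in free energy (low modes after Grimme, 1 M) above the reactant at its lowest located minimum at ωB97M-V/def2-TZVP//B3LYP-D3(BJ)/def2-SVP in the gas phase that comes to 48.0 kcal/mol.

B: Where does the step lead, past the saddle point?

A: The step shows a reaction energy in electronic energy between the minima at the two ends of the path at B3LYP-D3(BJ)/def2-SVP in the gas phase that comes to 6.0 kcal/mol. The step shows a reaction energy in electronic energy between the minima at the two ends of the path at ωB97M-V/def2-TZVP//B3LYP-D3(BJ)/def2-SVP in the gas phase that comes to 5.3 kcal/mol.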